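The reactant side as drawn holds a single molecule, the formate ester of propanol, in which a formyl group is joined through oxygen to a three-carbon chain: `C[CH2:5][CH2:6][O:1][CH:4]=[O:8]>>C[CH:5]=[CH2:6].[O:1]=[CH:4][OH:8]`. Propene and formic acid stand on the product side. C6-O1 breaks, H5-C5 breaks and H5-O8 forms, and at the transition state the reacting atoms form a ring of six atoms. In the calculation, where the path ends, the product molecules lie side by side in one complex.

In the order reactant end of the path, transition state, product end, the bonds that change have these Wiberg orders (IAO basis, at B3LYP-D3(BJ)/def2-SVP): H5-O8 0.00, 0.35, 0.78; H5-C5 0.94, 0.46, 0.03; C6-O1 0.90, 0.36, 0.00; C5-C6 1.01, 1.37, 1.92; O1-C4 1.12, 1.50, 1.81; C4-O8 1.82, 1.45, 1.15. C6-O1 joins the methylene carbon of the chain to the ester oxygen, H5-O8 joins the migrating hydrogen to the carbonyl oxygen, and of the bonds that form or break, C6-O1, which breaks, has come furthest at the transition state, 61% of its change in bond order, and H5-O8, which forms, least, 45%. The synchronicity at the transition state is 0.92: it is counted only over the bonds that form or break (H5-O8, H5-C5 and C6-O1), not over those that only change their order, and 1 would mean that all of them have gone through the same share of their change in bond order.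

The IAO charges on the named atoms, at B3LYP-D3(BJ)/def2-SVP, in e, again at the reactant end of the path, the transition state and the product end: H5 0.14, 0.28, 0.35; C5 -0.24, -0.30, -0.10; C6 -0.04, -0.04, -0.31; O1 -0.34, -0.46, -0.45; C4 0.40, 0.41, 0.41; O8 -0.44, -0.47, -0.46. O1 is the ester oxygen, drawn between the methylene carbon C6 and the formyl carbon C4, and on the way to the transition state O1 has become more negative by 0.12 e: the largest such shift among the named atoms. H5 is drawn on C5, the carbon that also carries the methyl group, and it ends on the carbonyl oxygen O8 of the formyl group; among the named atoms H5 has become more positive by 0.14 e on the way to the transition state, more than any other. Added up over the changing bonds that end at one atom, the Wiberg orders at the reactant end of the path, at the transition state and at the product end come to: O1 (C6-O1 and O1-C4): 2.02, 1.86, 1.81, at the transition state neither lowest nor highest by as much as 0.10; H5 (H5-O8 and H5-C5): 0.94, 0.81, 0.81, at the transition state neither lowest nor highest by as much as 0.10. For this transfer of H5 with departure of the formate group, the computed path has a barrier of 53.7 kcal/mol in electronic energy above the reactant at its lowest located minimum at ωB97M-V/def2-TZVP//B3LYP-D3(BJ)/def2-SVP in the gas phase.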